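`CC(C)/[CH:3]=[S+:4]/[O-:7].C[C:6](C1CC1)=[CH2:2]`

How does the group on C6 change this cycloaddition when cyclopropyl gives way to methoxymethyl?

Start with the structures as drawn. One partner is the same in both reactions, `CC(C)/[CH:3]=[S+:4]/[O-:7]`, with an isopropyl group on C3, and S4 between C3 and O7. The other partner is an alkene with a bare methylene end, C2, and a methyl group on its other carbon, C6. The cyclopropyl member runs as `CC(C)/[CH:3]=[S+:4]/[O-:7].C[C:6](C1CC1)=[CH2:2]>>CC(C)[C@@H:3]1[S:4][O:7][CH2:2][C@@:6]1(C)C1CC1`, the methoxymethyl member as `CC(C)/[CH:3]=[S+:4]/[O-:7].COC[C:6](C)=[CH2:2]>>COC[C@:6]1(C)[C@@H:3](C(C)C)[S:4][O:7][CH2:2]1`. C3-C6 and O7-C2 form, while C3-S4 and C6-C2 drop to single bonds. The product ring holds five atoms: C3, S4, O7, C2 and C6.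

The group that changes sits on C6, an atom of the new C3-C6 bond. The cyclopropyl ring is attached straight to C6. In the methoxymethyl group a saturated carbon stands between C6 and the oxygen.

The forecaster reasoned that the cyclopropyl ring would donate through its bent bonds and conjugate with the double bond. It expected this donation to help the C3-C6 bond directly. The forecaster argued that the methoxymethyl oxygen could not conjugate across the saturated carbon. It thought that the inductive pull of that oxygen would slightly withdraw electron density from the alkene. The forecaster concluded that the cyclopropyl member would have the lower barrier and gave an estimate of the gap.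

Now the energies: unless something else is named, an energy here is an electronic energy at ωB97M-V/def2-TZVP on geometries from B3LYP-D3(BJ)/def2-SVP in the gas phase, and a barrier is counted from the separated molecules. The blind forecast that the cyclopropyl member would have the lower barrier does not hold: the barrier in electronic energy above the separated molecules at ωB97M-V/def2-TZVP//B3LYP-D3(BJ)/def2-SVP in the gas phase for the methoxymethyl member, 22.2 kcal/mol, is lower than that for the cyclopropyl member, 23.5 kcal/mol. On the size of the gap, the blind forecast of 2.0 kcal/mol for the gap by which the cyclopropyl member would lie below the other, both barriers taken in electronic energy above the separated molecules at ωB97M-V/def2-TZVP//B3LYP-D3(BJ)/def2-SVP in the gas phase, came out 3.3 kcal/mol too large. Going from the cyclopropyl group to the methoxymethyl group on C6, the barrier in electronic energy above the separated molecules at ωB97M-V/def2-TZVP//B3LYP-D3(BJ)/def2-SVP in the gas phase of the methoxymethyl member lies 1.3 kcal/mol below that of the cyclopropyl member.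

Now look inside each transition state. By bond order is meant the Wiberg bond order in the IAO basis, at B3LYP-D3(BJ)/def2-SVP. The bond at the changed atom is C3-C6, and O7-C2 is the one to set beside it. O7-C2 and C3-C6 are about equally far along at the transition state of the cyclopropyl member, and at the transition state of the methoxymethyl member, O7-C2 and C3-C6 are about equally far along. Across the pair, the two members are about the same in the C3-C6 distance, the O7-C2 distance, the mean share of their change in bond order that the two forming bonds have made and the synchronicity, all at the transition state. As for the place on the path, the transition state is early in both members.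

At the end of the step, the reaction energy in electronic energy between the separate, relaxed molecules of the two sides at ωB97M-V/def2-TZVP//B3LYP-D3(BJ)/def2-SVP in the gas phase for the methoxymethyl member, -33.7 kcal/mol, is lower than that for the cyclopropyl member, -32.1 kcal/mol.

Finally, with the method that supplied the geometries, the barrier in electronic energy above the separated molecules at B3LYP-D3(BJ)/def2-SVP in the gas phase for the methoxymethyl member, 9.8 kcal/mol, is lower than that for the cyclopropyl member, 11.8 kcal/mol.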